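`C[C@H:1]1[CH:2]=[CH:5][CH2:6][S@@:4](=O)[O:3]1`

Student: What does swapping the methyl group on C1 for a 3-nitrophenyl group do to the fragmentation of this ring?

Tutor: Let us begin with what the structures tell us. Here is the methyl member with its reacting atoms labelled: `C[C@H:1]1[CH:2]=[CH:5][CH2:6][S@@:4](=O)[O:3]1>>C/[CH:1]=[CH:2]/[CH:5]=[CH2:6].O=[S:4]=[O:3]`. The ring has six atoms: C1, C2, C5, C6, S4 and O3. C1 carries the methyl group and is bonded to O3. C2 and C5 share the ring's double bond, C6 is a methylene bonded to S4, and S4 holds a second oxygen outside the ring. Two bonds break, C6-S4 and C1-O3, and sulfur dioxide leaves. C2-C1 and C6-C5 rise to double bonds, C5-C2 drops to a single bond, and O3-S4 rises to a double bond. What remains is a diene running from C1 to C6.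

The other member is `O=[N+]([O-])c1cccc([C@H:1]2[CH:2]=[CH:5][CH2:6][S@@:4](=O)[O:3]2)c1`. It carries a 3-nitrophenyl group on C1, and the rest of the ring is drawn alike. The change sits directly on an atom that loses a bond.

What would one guess from these structures alone? The forecaster reasoned that the aryl ring would overlap with the forming C1-C2 double bond. It reasoned that the ring would also spread the partial positive charge that C1 would take on. It judged that a methyl group would offer no extended conjugation. It expected the nitro group to act mainly inductively and to blunt that benefit. The forecaster concluded that the 3-nitrophenyl member would have the lower barrier, and it also guessed how wide the gap would be.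

For the energies, the level is ωB97M-V/def2-TZVP//B3LYP-D3(BJ)/def2-SVP in the gas phase and the energies are given in electronic energy, unless something else is named; a barrier is counted from the reactant at its lowest located minimum. The blind forecast that the 3-nitrophenyl member would have the lower barrier holds: the barrier in electronic energy above the reactant at its lowest located minimum at ωB97M-V/def2-TZVP//B3LYP-D3(BJ)/def2-SVP in the gas phase for the 3-nitrophenyl member, 20.7 kcal/mol, is lower than that for the methyl member, 22.6 kcal/mol. On the size of the gap, the blind forecast of 2.0 kcal/mol for the gap by which the 3-nitrophenyl member would lie below the other, both barriers taken in electronic energy above the reactant at its lowest located minimum at ωB97M-V/def2-TZVP//B3LYP-D3(BJ)/def2-SVP in the gas phase, came out 0.1 kcal/mol too large, which counts as a hit. Put as one number between the members, the barrier in electronic energy above the reactant at its lowest located minimum at ωB97M-V/def2-TZVP//B3LYP-D3(BJ)/def2-SVP in the gas phase of the methyl member lies 1.9 kcal/mol above that of the 3-nitrophenyl member.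

What do the two transition states look like? In each, the reacting atoms form a ring of six atoms, on the endo path. To follow how far each bond has come, note that bond orders are Wiberg bond orders in the IAO basis, at B3LYP-D3(BJ)/def2-SVP. The group stands on C1. The bond to ask about next is C1-O3. The two members are about the same in the C1-O3 distance and the share of its change in bond order that C1-O3 has made, all at the transition state.

Then comes C6-S4, the other bond that breaks. For its length, C6-S4 at the transition state of the methyl member, 2.25 Å, is longer than that bond at the transition state of the 3-nitrophenyl member, 2.20 Å. In bond order, the share of its change in bond order that C6-S4 has made at the transition state of the methyl member, 53%, is larger than that at the transition state of the 3-nitrophenyl member, 47%.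

Where do the two saddle points stand on the path? The transition state is central in both members.

And where does the step end? The reaction energy in electronic energy between the separate, relaxed molecules of the two sides at ωB97M-V/def2-TZVP//B3LYP-D3(BJ)/def2-SVP in the gas phase for the methyl member, 9.0 kcal/mol, is higher than that for the 3-nitrophenyl member, 5.5 kcal/mol.

Set beside the barriers above, one further pair remains: the barrier in electronic energy above the reactant at its lowest located minimum at B3LYP-D3(BJ)/def2-SVP in the gas phase for the 3-nitrophenyl member, 17.2 kcal/mol, is lower than that for the methyl member, 18.8 kcal/mol.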